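`CC(C)(C)[C:5]1=[C:1](C)[CH2:4][CH:7]=[CH:9][CH2:10]1>>CC(C)(C)[c:5]1[c:1](C)[cH:4][cH:7][cH:9][cH:10]1.[H][H]`

`C[C:1]1=[C:5](c2ccco2)[CH2:10][CH:9]=[CH:7][CH2:4]1>>C[c:1]1[c:5](-c2ccco2)[cH:10][cH:9][cH:7][cH:4]1.[H][H]`

As drawn, from left to right, either reaction is a loss of dihydrogen from a cyclohexa-1,4-diene to an arene.

A single group separates the two structures: C5 carries a tert-butyl group in the tert-butyl member and a 2-furyl group in the 2-furyl member. The tert-butyl group is a quaternary carbon bearing three methyl groups; the 2-furyl group is a five-membered ring of four carbons and one oxygen. Each reactant is built on a six-membered carbon ring with two ring double bonds and two ring methylene groups. One double bond is C5-C1, with the varied group on C5 and a methyl group on C1; the other is C7-C9. The methylene carbons are C4, bonded to C1 and C7, and C10, bonded to C5 and C9. In both members, the new bond H10-H4 forms, while C10-H10 and C4-H4 break. The varied group therefore stands next to a reacting atom: C5 is bonded to C10, and C5 itself neither forms nor breaks a bond as drawn. No atom of either group belongs to the bonds that form or break. The products are dihydrogen, made of H10 and H4, and a benzene ring with the methyl group on C1 and the varied group on the neighbouring C5.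

Both members' barriers are counted from the reactant at its lowest located minimum; the level B3LYP-D3(BJ)/def2-SVP and the gas phase hold for every barrier here; the geometries come from B3LYP-D3(BJ)/def2-SVP for both kinds of energy, the harmonic frequencies from the same level; no lower barrier is named where the two lie within 1.0 kcal/mol; to get the zero-point-corrected energy, the harmonic vibrations' zero-point energy is added to the electronic energy. The tert-butyl member comes to a barrier of 43.3 kcal/mol in electronic energy, the 2-furyl member to one of 45.9 kcal/mol; the gap is 2.6 kcal/mol, and the lower barrier is the tert-butyl member's. The barriers in the zero-point-corrected energy are 38.6 kcal/mol for the tert-butyl member and 41.2 kcal/mol for the 2-furyl member: the two lie 2.6 kcal/mol apart, and the tert-butyl member has the lower barrier. Going from electronic energy to the zero-point-corrected energy, the barrier of the tert-butyl member moves by -4.7 kcal/mol, that of the 2-furyl member by -4.7 kcal/mol; the gap, the 2-furyl member's barrier less the tert-butyl member's, stays at +2.6 kcal/mol: no move, to the tenth. Among 107 counted pairs that 71 reactions of the class form, the sizes of the moves have these medians: 4.7 kcal/mol for a barrier, 0.1 kcal/mol for a gap; for eight of ten gaps the move is 0.2 kcal/mol or less; 45 of the pairs have a gap that is called in electronic energy: in the zero-point-corrected energy the order is kept in 44 of these, turned round in none and too close to call in 1; the count holds this pair too. With a further pair of the class in view, the gap in electronic energy carries over to the zero-point-corrected energy as it is, within 0.2 kcal/mol in eight cases of ten; a barrier by itself moves by 4.7 kcal/mol in the median, at least twice as far as a gap (0.1 kcal/mol); how true the harmonic treatment is lies outside these numbers. This pair's gap moves by 0.0 kcal/mol, within the 0.2 kcal/mol that eight of ten keep; and the order stands: the lower barrier is the tert-butyl member's in electronic energy and in the zero-point-corrected energy.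

How often such an estimate holds was counted on some computed cases of the class; for further cases it may hold less often.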